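`FC(F)(F)[C:7]([CH:5]=[CH2:2])=[O:8].C1CO[CH:6]=[CH:1]C1`

Let us draw the ring of atoms in which the bonds change: C1, C2, C5, C7, O8 and C6, and at the saddle point these six reacting atoms close up into a ring, in the exo arrangement. The two molecules on the board are `FC(F)(F)[C:7]([CH:5]=[CH2:2])=[O:8]` and `C1CO[CH:6]=[CH:1]C1`. In the enone, the methylene end C2 is doubly bonded to C5, C5 is joined to C7, and C7 carries both the trifluoromethyl group and the carbonyl oxygen O8. In the cyclic enol ether, C6 sits next to the ring oxygen and is doubly bonded to C1.

We read the changes off the drawing. C2-C1 forms and O8-C6 forms; those are the two new bonds. C2-C5 drops to a single bond, C7-O8 drops to a single bond, and C1-C6 drops to a single bond. C5-C7 rises to a double bond. What we get is `FC(F)(F)[C:7]1=[CH:5][CH2:2][C@H:1]2CCCO[C@H:6]2[O:8]1`, two rings sharing the C1-C6 bond.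

The saddle point and the minima on both sides are optimised at B3LYP-D3(BJ)/def2-SVP in the gas phase; all other levels are single points on those same structures. Now we need a convention for the energies: unless something else is named, an energy here is an electronic energy at B3LYP-D3(BJ)/def2-SVP in the gas phase, and a barrier is counted from the separated molecules.

Here are our questions. How high is the barrier at the level of the geometries? What does each other level do to that number, and by how much? We leave them open and go through the levels name by name, shifts before barriers.

We start with the neighbour in name: set against B3LYP-D3(BJ)/def2-SVP, B3LYP/def2-SVP//B3LYP-D3(BJ)/def2-SVP raises the barrier, counted from the separated molecules, by 7.2 kcal/mol, both in electronic energy in the gas phase. Then we change to another family, with one basis set after the other: set against B3LYP-D3(BJ)/def2-SVP, M06-2X/6-31G(d)//B3LYP-D3(BJ)/def2-SVP raises the barrier, counted from the separated molecules, by 4.0 kcal/mol, both in electronic energy in the gas phase. Staying in that family, set against B3LYP-D3(BJ)/def2-SVP, M06-2X/def2-TZVP//B3LYP-D3(BJ)/def2-SVP raises the barrier, counted from the separated molecules, by 6.3 kcal/mol, both in electronic energy in the gas phase. For our fourth comparison, set against B3LYP-D3(BJ)/def2-SVP, ωB97X-D/def2-SVP//B3LYP-D3(BJ)/def2-SVP raises the barrier, counted from the separated molecules, by 3.8 kcal/mol, both in electronic energy in the gas phase.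

Now the barriers themselves, in the same order. For the geometries' own level the calculation gives a barrier of 10.8 kcal/mol in electronic energy above the separated molecules at B3LYP-D3(BJ)/def2-SVP in the gas phase. Next on the board we write a barrier of 18.0 kcal/mol in electronic energy above the separated molecules at B3LYP/def2-SVP//B3LYP-D3(BJ)/def2-SVP in the gas phase. Under it comes a barrier of 14.8 kcal/mol in electronic energy above the separated molecules at M06-2X/6-31G(d)//B3LYP-D3(BJ)/def2-SVP in the gas phase. Beside that we put a barrier of 17.1 kcal/mol in electronic energy above the separated molecules at M06-2X/def2-TZVP//B3LYP-D3(BJ)/def2-SVP in the gas phase. The column of barriers closes with a barrier of 14.6 kcal/mol in electronic energy above the separated molecules at ωB97X-D/def2-SVP//B3LYP-D3(BJ)/def2-SVP in the gas phase.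

And where does the product lie relative to the two starting molecules? At the level of the geometries we find a reaction energy in electronic energy between the separate, relaxed molecules of the two sides at B3LYP-D3(BJ)/def2-SVP in the gas phase that comes to -37.4 kcal/mol. The next entry is a reaction energy in electronic energy between the separate, relaxed molecules of the two sides at B3LYP/def2-SVP//B3LYP-D3(BJ)/def2-SVP in the gas phase that comes to -29.8 kcal/mol. Then we have a reaction energy in electronic energy between the separate, relaxed molecules of the two sides at M06-2X/6-31G(d)//B3LYP-D3(BJ)/def2-SVP in the gas phase that comes to -43.5 kcal/mol. After it stands a reaction energy in electronic energy between the separate, relaxed molecules of the two sides at M06-2X/def2-TZVP//B3LYP-D3(BJ)/def2-SVP in the gas phase that comes to -38.1 kcal/mol. The remaining single point yields a reaction energy in electronic energy between the separate, relaxed molecules of the two sides at ωB97X-D/def2-SVP//B3LYP-D3(BJ)/def2-SVP in the gas phase that comes to -42.8 kcal/mol.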